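A: On seeing the structures, the forecaster thought of an amino group changing places within one molecule. Here is the step: `[H]/[O+]=[C:6](/C)[C:4](=[CH2:5])[N:8]([CH2-:3])[NH2:7]>>C[C:6](O)([C:4](=[CH2:5])[N:8]=[CH2:3])[NH2:7]`.

B: Read it off for me, atom by atom.

A: N7 is the amino nitrogen and it is bonded to N8. N8 also carries the anionic methylene C3 and is bonded to C4. C4 bears the methylene C5 and is bonded to C6, the carbon of the protonated carbonyl group. In the step C6-N7 forms and N7-N8 breaks. The reacting atoms N7, N8, C4 and C6 make a ring of four atoms at the transition state.

B: And the drawn charges?

A: A positive formal charge on the oxygen next to C6 and a negative one on C3. The product `C=NC(=C)C(C)(N)O` is drawn without any formal charge.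

B: What did the forecaster make of that?

A: The forecaster reasoned that the quenching of both charges would drive the step. It reasoned that the lone pair on C3 would push toward N8 and expel N7. The departing nitrogen was expected to be caught by the cationic carbon.

B: How did that lead to a barrier?

A: The forecaster thought the reactant was strongly destabilised, and it thought the product would profit from being neutral. The barrier was therefore expected to stay low in spite of the four-membered arrangement.

B: And the geometry of the saddle point?

A: The forecaster argued that so potent an electrophile would need only a small approach, so the new bond should still be long there. The bond between the two nitrogens was expected to be stretched clearly beyond a normal single bond without being gone. The forecaster pictured both bonds roughly midway in their change and concluded that the transition state would be central.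

B: Then let us go to the calculation, geometry before energy. What are the two distances?

A: The saddle point shows 1.88 Å for C6-N7 and 1.45 Å for N7-N8 at the transition state.

B: What are the end points for those bonds?

A: For the nitrogen-nitrogen bond the calculation gives an N7-N8 distance of 1.41 Å at the reactant end of the path. For the new bond it gives a C6-N7 distance of 1.45 Å at the product end of the path.

B: Distances are one yardstick. How far have the bonds changed electronically?

A: A word on definitions: the bond orders are of Wiberg's kind, in the IAO basis and the charges are IAO charges, at B3LYP-D3(BJ)/def2-SVP. By that yardstick C6-N7 stands at 50% of its change in bond order at the transition state, and N7-N8 stands at 9% of its change in bond order.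

B: So which bond moves when?

A: Along the path C6-N7 changes before N7-N8. Still, the path has a single stage.

B: Do the charges on the migrating nitrogen tell anything?

A: The calculation gives N7 with a charge of -0.43 e at the reactant end of the path and then N7 with a charge of -0.28 e at the transition state.

B: Now the energy. What is the convention?

A: As a convention, barriers are counted from the minimum at the reactant end of the path; unless something else is named they are given in electronic energy, in the gas phase, at ωB97M-V/def2-TZVP//B3LYP-D3(BJ)/def2-SVP. The calculation gives a barrier of 16.5 kcal/mol in electronic energy above the minimum at the reactant end of the path at ωB97M-V/def2-TZVP//B3LYP-D3(BJ)/def2-SVP in the gas phase.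

B: And what lies on the other side?

A: The calculation gives a reaction energy of -85.3 kcal/mol in electronic energy between the minima at the two ends of the path at ωB97M-V/def2-TZVP//B3LYP-D3(BJ)/def2-SVP in the gas phase.

B: Then take the items in turn. The barrier?

A: On the barrier: the blind forecast of 12.0 kcal/mol for the barrier in electronic energy above the minimum at the reactant end of the path at ωB97M-V/def2-TZVP//B3LYP-D3(BJ)/def2-SVP in the gas phase came out 4.5 kcal/mol too low.

B: The new bond?

A: On C6-N7: the blind forecast of 2.05 Å for C6-N7 at the transition state came out 0.17 Å too long.

B: The bond between the nitrogens?

A: On N7-N8: the forecast of 1.72 Å for N7-N8 came out 0.27 Å too long.

B: And the place of the saddle point on the path?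

A: On that point: the blind forecast that the transition state would be central does not hold: the saddle point is early.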